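In `C[C:9](C)=[CH2:4].N=[C:6]=[O:2]>>[H]/N=[C:6]1/[O:2][C:9](C)(C)[CH2:4]1`, C4-C6 and C9-O2 are the bonds to be made, and C9-C4 and C6-O2 are the double bonds that end as single bonds. Sorted by what happens to the bonds, this step stands with steps that start from two molecules, from a public data set, recomputed alike, in which likewise a carbon-carbon bond forms, a carbon-oxygen bond forms, a carbon-carbon double bond becomes a single bond and a carbon-oxygen double bond becomes a single bond. In the steps of one class the same bonds change and the same ones share an atom; the members have at most 10 non-hydrogen atoms. The alkene `[CH2:4]=[C:9](C)C` is isobutene: C9 carries two methyl groups, and C4 is a methylene end with two hydrogens. Its partner `N=[C:6]=[O:2]` is isocyanic acid, in which C6 stands between O2 and a nitrogen, double-bonded to each, and that nitrogen carries one hydrogen. Both are open-chain, uncharged molecules. At the saddle point, C4, C6, O2 and C9 form a ring of four atoms. The product `[H]/N=[C:6]1\[CH2:4][C:9](C)(C)[O:2]1` is an oxetane, with a four-membered ring of C6, O2, C9 and C4 and an exocyclic imine on C6. In this ring, C9 bears O2 and its two methyl groups, C4 is a methylene group between C9 and C6, and C6 bears O2, C4 and the imine nitrogen with its hydrogen. On geometries from B3LYP-D3(BJ)/def2-SVP throughout: electronic energies in the gas phase, with barriers from the separated molecules. 47.8 kcal/mol at B3LYP/def2-SVP, 43.0 kcal/mol at B3LYP-D3(BJ)/def2-SVP: this step's barrier moves by -4.8 kcal/mol between the two. Among the 193 steps of its class computed alike the median move is -5.7 kcal/mol; between -7.1 kcal/mol and -4.8 kcal/mol lie eight of ten: this step lies at the upper edge of that span. For a next step of this class computed alike: add the class's median to the barrier at B3LYP/def2-SVP and allow for 1.4 kcal/mol: in eight of ten or more of these steps the sum lay that near the barrier at B3LYP-D3(BJ)/def2-SVP. For this step the sum of 47.8 kcal/mol and the median is 42.1 kcal/mol; the barrier at B3LYP-D3(BJ)/def2-SVP is 43.0 kcal/mol, 0.9 kcal/mol away, within the allowance; without the median the distance is 4.8 kcal/mol. This step belongs to the 193 steps counted.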